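In `C=C[NH+:5]([O-:2])[CH:8]=C>>C=C[NH:5][O:2][CH:8]=C`, the bond C8-O2 has to be made and the bond N5-C8 has to be broken. This step is classed by the bonds that change in it: a carbon-oxygen bond forms and a carbon-nitrogen bond breaks; the other members are steps that start from one molecule, taken from a public data set and computed anew, that share this pattern. For the class it counts which bonds change and which of them share an atom, nothing else in the molecule; no member has more than 10 non-hydrogen atoms.

What kind of molecule is the reactant `C=C[NH+:5]([O-:2])[CH:8]=C`? It is an open-chain molecule of six non-hydrogen atoms, and it has no ring. Its centre is N5, which has four substituents: one hydrogen, the oxygen O2 and two vinyl groups. As drawn, N5 has a formal positive charge and O2 a formal negative charge. O2 is a terminal atom, bonded to N5 and to nothing else.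

Where do the two changing bonds meet? They meet at C8, the carbon of one vinyl group that is attached to N5. C8 bears one hydrogen and has a double bond to a terminal methylene carbon. In the reactant, C8 and O2 are both neighbours of N5 and have no bond to each other.

What is new in the product `C=C[NH:5][O:2][CH:8]=C`? The new bond C8-O2 links that vinyl group to oxygen, and O2 stands in the chain between N5 and C8. C8 now bears O2 where it bore N5, and N5 and O2 both have no formal charge.

Both barriers count from the minimum at the reactant end of the path, at B3LYP-D3(BJ)/def2-SVP, with geometries and harmonic frequencies of that level, as an ideal gas at 298.15 K and 1 atm; in this class one molecule passes through the saddle point. From electronic to Gibbs free energy a barrier adds three changes: zero-point energy, thermal enthalpy, and entropy times minus the temperature. This step's barrier goes from 27.3 kcal/mol in electronic energy to 26.2 kcal/mol in free energy: by -1.1 kcal/mol. In the 137 steps counted for this class the median correction is -2.3 kcal/mol, four in five from -3.4 kcal/mol to -0.6 kcal/mol; this step's correction lies inside that range. A margin of 1.7 kcal/mol around the electronic barrier less 2.3 kcal/mol took in at least four in five of these steps: keep it for a further step. What the median correction gives here, 25.0 kcal/mol, misses the computed 26.2 kcal/mol by 1.2 kcal/mol: inside the margin.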